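Both reactants are four-membered lactones, `CC(=O)OC[C@:4]1(C(F)(F)F)[CH2:6][C:2](=O)[O:3]1` and `O=[C:2]1[CH2:6][C@:4](c2cccc([N+](=O)[O-])c2)(C(F)(F)F)[O:3]1`. Their rings hold C4, O3, C2 and C6, with a carbonyl group at C2, a methylene group at C6 and a trifluoromethyl group on C4. The one change is the fourth group on C4, an acetoxymethyl group in one member and a 3-nitrophenyl group in the other. C4 is a reacting atom, and the varied group sits directly on it. In the step, C6-C4 breaks and O3-C2 breaks, and the ring falls apart into ketene, `C=C=O`, and a trifluoromethyl ketone: `CC(=O)OCC(=O)C(F)(F)F` from the acetoxymethyl member, `O=C(c1cccc([N+](=O)[O-])c1)C(F)(F)F` from the 3-nitrophenyl member.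

The forecaster pictured positive charge building up on C4 as the ring opened. It reasoned that the trifluoromethyl group would strongly oppose that charge and that the varied group would have to make up for it. The forecaster argued that an aryl ring could donate into the developing empty orbital by conjugation. It judged that the meta nitro group would weaken this donation without stopping it. It expected no conjugative help from the acetoxymethyl group. The forecaster concluded that the 3-nitrophenyl member would have the lower barrier, and that the weakened donation would limit the gap.

Energies are given in electronic energy at ωB97M-V/def2-TZVP//B3LYP-D3(BJ)/def2-SVP in the gas phase, unless something else is named, and a barrier is counted from the reactant at its lowest located minimum. The blind forecast that the 3-nitrophenyl member would have the lower barrier does not hold: the barrier in electronic energy above the reactant at its lowest located minimum at ωB97M-V/def2-TZVP//B3LYP-D3(BJ)/def2-SVP in the gas phase for the 3-nitrophenyl member, 57.4 kcal/mol, is higher than that for the acetoxymethyl member, 54.3 kcal/mol. On the size of the difference, the blind forecast of 4.0 kcal/mol for the gap by which the 3-nitrophenyl member would lie below the other, both barriers taken in electronic energy above the reactant at its lowest located minimum at ωB97M-V/def2-TZVP//B3LYP-D3(BJ)/def2-SVP in the gas phase, came out 7.1 kcal/mol too large. In the calculation, the barrier in electronic energy above the reactant at its lowest located minimum at ωB97M-V/def2-TZVP//B3LYP-D3(BJ)/def2-SVP in the gas phase of the 3-nitrophenyl member lies 3.1 kcal/mol above that of the acetoxymethyl member.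

The two transition states can now be read bond by bond. How far has C6-C4, the bond on the varied carbon, come? The bond orders are of Wiberg's kind, in the IAO basis, at B3LYP-D3(BJ)/def2-SVP. The share of its change in bond order that C6-C4 has made at the transition state of the acetoxymethyl member, 43%, is smaller than that at the transition state of the 3-nitrophenyl member, 60%, and C6-C4 at the transition state of the 3-nitrophenyl member, 2.12 Å, is longer than that bond at the transition state of the acetoxymethyl member, 1.84 Å. What of O3-C2, the bond between the ring oxygen and the carbonyl carbon? The share of its change in bond order that O3-C2 has made at the transition state of the 3-nitrophenyl member, 67%, is smaller than that at the transition state of the acetoxymethyl member, 83%, and O3-C2 at the transition state of the acetoxymethyl member, 2.27 Å, is longer than that bond at the transition state of the 3-nitrophenyl member, 1.92 Å. O3-C2 is further along than C6-C4 at the transition state of the acetoxymethyl member. The transition state is late in both members.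

The step ends at the separated ketene and ketone, and the reaction energy in electronic energy between the separate, relaxed molecules of the two sides at ωB97M-V/def2-TZVP//B3LYP-D3(BJ)/def2-SVP in the gas phase for the acetoxymethyl member, 36.0 kcal/mol, is higher than that for the 3-nitrophenyl member, 32.8 kcal/mol. For comparison, the barrier in electronic energy above the reactant at its lowest located minimum at B3LYP-D3(BJ)/def2-SVP in the gas phase for the acetoxymethyl member, 54.5 kcal/mol, is higher than that for the 3-nitrophenyl member, 53.0 kcal/mol.

Does the O3-C2 distance at the transition state go along with the barrier here?

In this pair the lower barrier in electronic energy above the reactant at its lowest located minimum at ωB97M-V/def2-TZVP//B3LYP-D3(BJ)/def2-SVP in the gas phase goes with the longer O3-C2 distance at the transition state.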